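The bonds to account for in `N#Cc1cccc([C@:8]23O[C@H:3]([CH:6]=[CH:7]2)[C:9](C(F)(F)F)=[C:4]3C(F)(F)F)c1>>N#Cc1cccc(-[c:8]2o[cH:3][c:9](C(F)(F)F)[c:4]2C(F)(F)F)c1.[CH:7]#[CH:6]` are C8-C7 and C3-C6, and both of them break. The step drawn here, read from left to right, is a retro-Diels-Alder loss of an alkyne from a 7-oxanorbornadiene to a furan.

Note for later: read the left-hand structure atom by atom. C8 and C3 are the two bridgeheads. One oxygen bridges them, and two carbon bridges run between them: C7 and C6 on one side, C4 and C9 on the other. Going round the carbons gives a six-membered ring, C8, C7, C6, C3, C9, C4, and each carbon bridge closes a five-membered ring with the oxygen. The drawn double bonds are C6-C7 and C4-C9.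

Now what each atom carries. C8 has no hydrogen: it bears a phenyl ring, and that ring has a cyano group meta to the bond to C8. C3 bears one hydrogen. C6 and C7 bear one hydrogen each and no other group. C4 and C9 each bear a trifluoromethyl group. C4 is the neighbour of C8, and C9 is the neighbour of C3. The two breaking bonds therefore start from unlike bridgeheads: C8-C7 from the carbon with the aryl group, C3-C6 from the carbon with the hydrogen.

No new bond joins two separate atoms in this step as drawn. The rest of the change is a shift of bond orders among atoms already joined. In a Kekulé drawing of the furan, C8-C4 rises to a double bond, C9-C3 rises to a double bond, and C4-C9 drops to a single bond. C6-C7 goes from double to triple and leaves as the alkyne, holding its two hydrogens. The oxygen keeps its carbon-oxygen bonds to C8 and C3 and ends up in the furan ring, which runs oxygen, C8, C4, C9, C3. The aryl group stays on C8, the hydrogen on C3, and the two trifluoromethyl groups on C4 and C9. One molecule goes in, and two molecules come out: the furan and the alkyne.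

Energies are electronic, at B3LYP-D3(BJ)/def2-SVP in the gas phase, counted from the minimum at the reactant end of the path; how far a bond has come means the share made of its change in Wiberg bond order between the path's two ends. 34.2 kcal/mol is the barrier, +6.7 kcal/mol the reaction energy. The saddle point has C8-C7 at 2.19 Å (bond order 0.36) and C3-C6 at 2.06 Å (bond order 0.43). The 90 steps of its class, computed alike, have a median of 60% for how far the two breaking bonds have come at the saddle point, and eight of ten lie between 59% and 62%; here it is 59% on the mean: this step lies at the lower edge of that span, within a point of its end. Cut in two at their median reaction energy, +11.2 kcal/mol, these steps stand so: the less uphill half has its saddle points at a median of 60%, the other half at 61%: within a point of each other: in this class the two halves do not part; this step is of the less uphill half. Three classes computed alike, in the order of their median reaction energies, each with that median and with the median of how far the bonds have come at its saddle points: a 1,3-dipolar cycloaddition of an azimine to an alkyne, 158 steps: -51.5 kcal/mol, 30%; a cycloreversion of a primary ozonide to a carbonyl oxide and a carbonyl compound, 32 steps: -10.1 kcal/mol, 54%; this step's class, 90 steps: +11.2 kcal/mol, 60%. Within 2 points of the median of this step's class: there lie eight of ten or more of its steps, and so much a next step of the class has to allow for.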